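Eyes on the board, everyone. Here is the nitro member as drawn: `O=[N+]([O-])/[CH:1]=[CH:2]/[CH:5]=[CH2:7].C/[CH:6]=[CH:8]/C=O>>C[C@H:6]1[C@@H:1]([N+](=O)[O-])[CH:2]=[CH:5][CH2:7][C@@H:8]1C=O`. What sits on the reacting atoms? On the diene `[CH2:7]=[CH:5]/[CH:2]=[CH:1]/[N+](=O)[O-]`, the nitro group stands on C1, at one end of the carbon chain C1, C2, C5, C7, and C7 is a bare methylene end. On the other molecule, `C/[CH:6]=[CH:8]/C=O`, C6 carries a methyl group and C8 carries a formyl group.

What has to happen? You can read it straight off the product. C7-C8 forms and C1-C6 forms, and a ring of six atoms closes through C1, C2, C5, C7, C8 and C6. C5-C2 rises to a double bond, and C2-C1, C7-C5 and C8-C6 each drop to a single bond. All six members share these changes.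

What differs from member to member? One thing: the group on C1, bonded directly to a reacting atom. Beside the nitro member you have the chloro member `[CH2:7]=[CH:5]/[CH:2]=[CH:1]/Cl`, the fluoro member `[CH2:7]=[CH:5]/[CH:2]=[CH:1]/F`, the methylthio member `[CH2:7]=[CH:5]/[CH:2]=[CH:1]/SC`, the trifluoromethyl member `[CH2:7]=[CH:5]/[CH:2]=[CH:1]/C(F)(F)F` and the bromo member `[CH2:7]=[CH:5]/[CH:2]=[CH:1]/Br`. Sort them by the atom bonded to C1. The chloro, fluoro and bromo members put a halogen there, the methylthio member puts sulfur there, the nitro member nitrogen, and the trifluoromethyl member carbon.

How high is the barrier in each case? A word on the footing: here the level is ωB97M-V/def2-TZVP//B3LYP-D3(BJ)/def2-SVP in the gas phase, energies are told in electronic energy and a barrier is measured from the separated molecules, save where something else is named. Set the nitro member beside the chloro member, and the barrier in electronic energy above the separated molecules at ωB97M-V/def2-TZVP//B3LYP-D3(BJ)/def2-SVP in the gas phase for the nitro member, 18.5 kcal/mol, and that for the chloro member, 18.9 kcal/mol, are about the same. Now for the next pair, the barrier in electronic energy above the separated molecules at ωB97M-V/def2-TZVP//B3LYP-D3(BJ)/def2-SVP in the gas phase for the fluoro member, 18.7 kcal/mol, and that for the methylthio member, 18.2 kcal/mol, are about the same. For the remaining pair, the barrier in electronic energy above the separated molecules at ωB97M-V/def2-TZVP//B3LYP-D3(BJ)/def2-SVP in the gas phase for the trifluoromethyl member, 19.4 kcal/mol, and that for the bromo member, 18.8 kcal/mol, are about the same. The calculation gives a range of 1.2 kcal/mol between the lowest and the highest value of the barrier in electronic energy above the separated molecules at ωB97M-V/def2-TZVP//B3LYP-D3(BJ)/def2-SVP in the gas phase in the series.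

Which other quantity changes from member to member along with that barrier? Ask about the whole reaction. In rising order of the reaction energy in electronic energy between the separate, relaxed molecules of the two sides at ωB97M-V/def2-TZVP//B3LYP-D3(BJ)/def2-SVP in the gas phase: the bromo member, -43.8 kcal/mol, and the fluoro member, -43.2 kcal/mol, and the nitro member, -43.2 kcal/mol, and the trifluoromethyl member, -43.0 kcal/mol, and the chloro member, -42.8 kcal/mol, about the same; the methylthio member, -40.0 kcal/mol.

Now look inside the transition state. Bond orders are Wiberg bond orders in the IAO basis and charges are IAO charges, at B3LYP-D3(BJ)/def2-SVP. How far has the reaction come at that point? The transition state is early in all six members. Which length can you compare from member to member? Take the forming bond C7-C8. In rising order of the length of C7-C8 at the transition state: the methylthio member, 2.32 Å, and the nitro member, 2.35 Å, about the same; the bromo member, 2.39 Å, and the chloro member, 2.39 Å, and the trifluoromethyl member, 2.39 Å, about the same; the fluoro member, 2.44 Å.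

Stay with the fluoro member for a moment. Which of its two new bonds has come further? C1-C6 is further along than C7-C8 at the transition state of the fluoro member. In numbers, C7-C8 stands at 28% of its change in bond order at the transition state of the fluoro member, and C1-C6 stands at 44% of its change in bond order.

Charge comes next, on C1, the atom that carries the varied group. In rising order of the charge on C1 at the transition state: the methylthio member, -0.21 e; the trifluoromethyl member, -0.18 e, and the bromo member, -0.17 e, about the same; the chloro member, -0.12 e; the nitro member, -0.09 e; the fluoro member, 0.18 e.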